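`COC(=O)[c:11]1[n:3][cH:6][cH:5][n:2][n:8]1.CS(=O)(=O)[C:1](C)=[CH2:7]`

Let us put it on the board and take our time. Two bonds have to be made, C11-C1 and C5-C7, in this reaction: `COC(=O)[c:11]1[n:3][cH:6][cH:5][n:2][n:8]1.CS(=O)(=O)[C:1](C)=[CH2:7]>>COC(=O)[C@:11]12[N:3]=[CH:6][C@H:5]([N:2]=[N:8]1)[CH2:7][C@@:1]2(C)S(C)(=O)=O`. As drawn, from left to right, this step is a Diels-Alder reaction of an azine with an alkene.

Now we read the drawing slowly. The ring partner has six ring atoms, three of them nitrogen. Walking round it from C11 we meet N3, C6, C5, N2 and N8, and N8 closes the ring back onto C11. C11 carries the ester group, while C5 and C6 each carry one hydrogen. Between C11 and C5 stand two atoms on either side of the ring, N3 and C6 on one side, N8 and N2 on the other. In the alkene, C7 is the methylene end, and C1 carries a methyl group and a methylsulfonyl group.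

What does the drawn product ask of the other bonds? C1-C7 drops to a single bond. N8-N2 rises to a double bond, and so does N3-C6. C11-N8, C11-N3, N2-C5 and C6-C5 each drop to a single bond. Every atom stays joined to the neighbours it has. C11 and C5 end up as bridgeheads, linked by three bridges of two atoms each: N3 and C6, N8 and N2, C1 and C7.

We fix our terms now: what follows is electronic energy at B3LYP-D3(BJ)/def2-SVP in the gas phase wherever nothing else is named, with each barrier counted from the complex of the two partners. Bond orders are Wiberg bond orders in the IAO basis and charges are IAO charges.

Along the path we watch two pairs of atoms, C11 with C1 and C5 with C7. 23% into the stretch of the path in which the bonds change, the electronic energy at B3LYP-D3(BJ)/def2-SVP in the gas phase stands at 18.8 kcal/mol above the complex of the two partners; C11-C1 is 2.59 Å long (bond order 0.10), C5-C7 is 2.32 Å long (0.15).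

Where does the transition state lie? The transition state lies at 50% of the stretch of the path in which the bonds change.

How high is it? The calculation gives a barrier of 26.5 kcal/mol in electronic energy above the complex of the two partners at B3LYP-D3(BJ)/def2-SVP in the gas phase. Right beside it stands a barrier of 28.5 kcal/mol in electronic energy above the complex of the two partners at ωB97M-V/def2-TZVP//B3LYP-D3(BJ)/def2-SVP in the gas phase.

How far have the two forming bonds come at that saddle point? The two forming bonds have made 43% of their change in bond order at the transition state, on average: by that measure (under 40% early, over 60% late) it is central; where it lies on the way, in per cent of the stretch, is another measure. Along the path the bonds change in one stage.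

We go on down the far side and look again at C11 with C1 and at C5 with C7. 96% into the stretch of the path in which the bonds change, the electronic energy at B3LYP-D3(BJ)/def2-SVP in the gas phase stands at 6.3 kcal/mol above the complex of the two partners; C11-C1 is 1.80 Å long (bond order 0.81), C5-C7 is 1.57 Å long (0.93).

The point at 96% of that stretch is not the path's end: its energy stands 7.7 kcal/mol above the minimum at the product end of the path. The step as a whole comes with a -1.4 kcal/mol reaction energy in electronic energy between the minima at the two ends of the path at B3LYP-D3(BJ)/def2-SVP in the gas phase. For steps of this kind the more reliable ωB97M-V/def2-TZVP puts the reaction energy about 6 kcal/mol lower than B3LYP-D3(BJ)/def2-SVP does, which would make it about -7 kcal/mol for this step.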